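The forecaster could see the two structures, the bonds that change, the level, the medium and the question put to it. It could see no number from the calculation: no energy, no distance, no charge. The step as drawn is `CS/[CH:7]=[CH:9]/[CH:3]=[CH2:1].N#Cc1cccc([CH:2]=[O:5])c1>>CS[C@H:7]1[CH:9]=[CH:3][CH2:1][C@@H:2](c2cccc(C#N)c2)[O:5]1`. The step drawn here, read from left to right, is a hetero-Diels-Alder reaction of a diene with a heterodienophile. Partner A is `[CH2:1]=[CH:3]/[CH:9]=[CH:7]/SC`, which bears C1, C3, C7 and C9, and partner B is `N#Cc1cccc([CH:2]=[O:5])c1`, which bears C2 and O5.

What can be read off the drawing? C1 is the methylene end of partner A, and C7, at the other end of its chain of four carbons, carries the methylthio group. C2 is the carbonyl carbon of partner B and O5 is its oxygen, and the aromatic ring that bears C2 also carries the cyano group. Two bonds form, C1-C2 and C7-O5, and they close a six-membered ring of five carbons and one oxygen. Within that ring C3-C9 rises to a double bond, while C1-C3 and C9-C7 drop to single bonds. C2-O5 drops to a single bond as well.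

Which end of the diene should bond first? The forecaster reasoned that the methylthio group would donate electron density through the diene and concentrate it at C1. It reasoned that the cyano group would make the carbonyl carbon C2 more electrophilic. These two effects should reinforce each other, so the two new bonds should form strongly out of step. C1-C2 should form first and be fairly advanced at the transition state. C7-O5 should lag well behind, since C7 was thought to be the less nucleophilic terminus and O5 the less reactive end of its partner.

What should that mean for the barrier and for the look of the transition state? The forecaster expected a barrier below that of a plain aldehyde because of this matching of the two ends. The forecaster pictured C1-C2 as well developed at the transition state, and C7-O5 would still be long. The forecaster concluded that the transition state would sit in the middle of the path overall, since the carbon-carbon bond would be quite advanced and the ring would be far from closed.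

How high is the barrier? Unless something else is named, barriers are counted from the separated molecules and given in electronic energy, in the gas phase, at ωB97M-V/def2-TZVP//B3LYP-D3(BJ)/def2-SVP. One way into the climb is to divide it into what each partner pays and what the two partners get back from each other. The 25.8 kcal/mol of electronic energy to distort partner A, the 16.6 kcal/mol of electronic energy to distort partner B and the electronic interaction energy of -28.9 kcal/mol between them add up to the barrier of 13.5 kcal/mol in electronic energy above the separated molecules at B3LYP-D3(BJ)/def2-SVP in the gas phase. In the calculation the climb comes to an 18.2 kcal/mol barrier in electronic energy above the separated molecules at ωB97M-V/def2-TZVP//B3LYP-D3(BJ)/def2-SVP in the gas phase. The blind forecast of 20.0 kcal/mol for the barrier in electronic energy above the separated molecules at ωB97M-V/def2-TZVP//B3LYP-D3(BJ)/def2-SVP in the gas phase proved 1.8 kcal/mol too high, which counts as a hit. The step as a whole has a reaction energy that comes to -24.8 kcal/mol in electronic energy between the separate, relaxed molecules of the two sides at ωB97M-V/def2-TZVP//B3LYP-D3(BJ)/def2-SVP in the gas phase.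

Which way does charge pass between the partners? By bond order is meant the Wiberg bond order in the IAO basis, by charge the IAO charge, at B3LYP-D3(BJ)/def2-SVP. The frontier orbitals come in here: the gap from the HOMO of partner A to the LUMO of partner B at B3LYP-D3(BJ)/def2-SVP, 3.0 eV, is smaller than the gap from the HOMO of partner B to the LUMO of partner A at B3LYP-D3(BJ)/def2-SVP, 6.6 eV. Partner A has given up 0.32 e of charge at the transition state, and partner B has taken up 0.32 e of charge at the transition state.

Where does the transition state place the two new bonds? The optimised structure has a C1-C2 distance of 1.93 Å at the transition state. The forecast of 2.05 Å for C1-C2 proved 0.12 Å too long, which counts as a hit. For the carbon-oxygen bond the same structure has a C7-O5 distance of 2.17 Å. The forecast of 2.55 Å for C7-O5 proved 0.38 Å too long.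

How far have the bonds come by then, and what does the transition state look like? The computed structure shows a bond order of 0.54 for C1-C2 and a bond order of 0.27 for C7-O5. C1-C2 stands at 55% of its change in bond order, and C7-O5 stands at 27% of its change in bond order. On average the two forming bonds stand at 41% of their change in bond order. In the chain of partner A the structure has a bond order of 1.32 for C1-C3, a bond order of 1.47 for C3-C9 and a bond order of 1.40 for C9-C7. The carbonyl of partner B has a bond order of 1.38 for C2-O5. Along the path the bonds change in one stage. At the transition state, C1-C2 is further along than C7-O5. The blind forecast that the transition state would be central holds: the transition state is central.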